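Let us begin with what the forecaster could see: two structures, the bonds that change, the level, the medium and the question asked. It could see no energy, no length and no bond order from the calculation. So put yourself in its place and take the same drawing. The step as drawn is `N#C[C:6]1=[CH:4]CC[CH:3]=[CH:9]1.CCOC(=O)[C:7]#[CH:1]>>CCOC(=O)[C:7]1=[CH:1][C@H:4]2CC[C@@H:3]1[CH:9]=[C:6]2C#N`.

The step drawn here, read from left to right, is a Diels-Alder reaction with an alkyne as the dienophile.

Turning an acyl group about its bond to the alkyne carbon can give more than one saddle point, and only one of them is given here, so its barrier is not shown to be the lowest; in a check of twelve reactions of ester and ketone alkynes (b3lyp-d3bj with def2-svp, three starts each, one group turned) two or three were found, the next about as high as the lowest on ten.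

Partner A is `N#C[C:6]1=[CH:4]CC[CH:3]=[CH:9]1`, which bears C3, C4, C6 and C9, and partner B is `[CH:1]#[C:7]C(=O)OCC`, which bears C1 and C7.

What can you read off these structures? Partner A is a six-membered ring. In it, C4-C6 and C9-C3 are drawn double and C6-C9 is drawn single, and the cyano group stands on C6. Two methylene carbons close the ring between C4 and C3. Partner B has a triple bond, C1-C7, with the ester group on C7 and a hydrogen on C1. Two bonds form, C4-C1 and C3-C7. C6-C9 rises to a double bond, C4-C6 and C9-C3 drop to single bonds, and C1-C7 is drawn double in the product. C4 and C3 end up linked in three ways: through the two methylene carbons, through C6 and C9, and through C1 and C7.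

How high should the barrier be? The forecaster reasoned that the cyano group would deactivate the diene. It reasoned that the electronic mismatch with the alkyne would therefore be modest. It argued that a linear alkyne would have to bend considerably on the way up. It also thought that bringing two molecules together would add a large penalty in free energy. The forecaster concluded that all of this should push the barrier up.

Which of the two new bonds should be the shorter? The forecaster argued that the ester group on C7 would polarize the alkyne and make C1 the electrophilic site. It reasoned that the cyano group on the neighbouring C6 should give C4 the larger coefficient. The forecaster inferred that C4-C1 should be the shorter bond, and that C3-C7 should be the longer one.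

And the look of the transition state? The forecaster judged that the barrier and the partial bond formation it pictured should make the transition state central.

Now to the calculation. The setting, unless another is named: free energy (harmonic, 1 atm), PBE0-D3(BJ)/def2-TZVP//B3LYP-D3(BJ)/def2-SVP, the gas phase, with a barrier measured from the separated molecules.

Take the frontier orbitals to begin with. Partner A brings the HOMO of partner A at -6.6 eV at B3LYP-D3(BJ)/def2-SVP and the LUMO of partner A at -1.9 eV at B3LYP-D3(BJ)/def2-SVP. Partner B brings the HOMO of partner B at -7.8 eV at B3LYP-D3(BJ)/def2-SVP and the LUMO of partner B at -1.4 eV at B3LYP-D3(BJ)/def2-SVP. Which orbital pair has the narrower gap? The gap from the HOMO of partner A to the LUMO of partner B at B3LYP-D3(BJ)/def2-SVP, 5.2 eV, is smaller than the gap from the HOMO of partner B to the LUMO of partner A at B3LYP-D3(BJ)/def2-SVP, 5.9 eV.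

What is the price of reshaping the two molecules? The electronic distortion energy of partner B at B3LYP-D3(BJ)/def2-SVP in the gas phase, 9.7 kcal/mol, is smaller than that of partner A, 16.1 kcal/mol. Against that stands an electronic interaction energy of -16.2 kcal/mol between the two distorted partners at the transition state at B3LYP-D3(BJ)/def2-SVP in the gas phase. The electronic profile has a barrier of 9.7 kcal/mol in electronic energy above the separated molecules at B3LYP-D3(BJ)/def2-SVP in the gas phase.

How high is the step once you count free energy? The calculation arrives at a barrier of 24.7 kcal/mol in free energy (harmonic, 1 atm) above the separated molecules at PBE0-D3(BJ)/def2-TZVP//B3LYP-D3(BJ)/def2-SVP in the gas phase. The blind forecast of 28.5 kcal/mol for the barrier in free energy (harmonic, 1 atm) above the separated molecules at PBE0-D3(BJ)/def2-TZVP//B3LYP-D3(BJ)/def2-SVP in the gas phase lies 3.8 kcal/mol over the calculated value. The two sides of the step are separated by a reaction energy that comes to -46.1 kcal/mol in free energy (harmonic, 1 atm) between the separate, relaxed molecules of the two sides at PBE0-D3(BJ)/def2-TZVP//B3LYP-D3(BJ)/def2-SVP in the gas phase.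

Now look at the geometry of the saddle point, one forming bond at a time. The optimised structure has C4-C1 at 2.05 Å at the transition state. The forecast of 2.20 Å for C4-C1 is 0.15 Å longer than the calculated value and counts as a hit. Then C3-C7: the same structure has C3-C7 at 2.59 Å. The forecast of 2.38 Å for C3-C7 is 0.21 Å shorter than the calculated value. For scale, you can set beside these C4-C1 at 1.51 Å at the product end of the path and C3-C7 at 1.52 Å.

How far have the bonds come? Bond orders are Wiberg bond orders in the IAO basis, at B3LYP-D3(BJ)/def2-SVP. In the forming bonds you find a C4-C1 bond order of 0.41 at the transition state and a C3-C7 bond order of 0.17. The ring of partner A has a C6-C9 bond order of 1.25, a C4-C6 bond order of 1.37 and a C9-C3 bond order of 1.61. Partner B has a C1-C7 bond order of 2.44.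

And the motion across the top? The saddle point carries a single imaginary frequency of 451i cm-1. C4-C1 makes up 80% of the stretching of the two forming bonds in the imaginary mode. What about the sequence along the path? Along the path the bonds change in one stage, and along the path C4-C1 changes before C3-C7.

Put the progress of each forming bond on a scale. C4-C1 stands at 40% of its change in bond order at the transition state, and C3-C7 stands at 17% of its change in bond order. The two forming bonds have made 29% of their change in bond order on average. The blind forecast that the transition state would be central does not hold: the saddle point is early. For steps of this kind the more reliable ωB97M-V/def2-TZVP puts the reaction energy about 3 kcal/mol higher than PBE0-D3(BJ)/def2-TZVP does, which would make it about -43 kcal/mol in free energy for this step. On the same geometries ωB97M-V/def2-TZVP puts this step's barrier 6.7 kcal/mol higher than PBE0-D3(BJ)/def2-TZVP does.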